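Start with what sits around the reacting atoms. In `CC(C)(C)[CH:8]=[N+:9]=[N-:4]` the diazo carbon C8 carries a tert-butyl group and one hydrogen, and it is joined through N9 to the terminal nitrogen N4. In `CS[CH:5]=[CH2:6]` the methylthio group stands on C5, while C6 is a plain methylene end. The product `CS[C@@H:5]1[N:4]=[N:9][C@@H:8](C(C)(C)C)[CH2:6]1` is a ring of five atoms. To get there, C8-C6 forms and N4-C5 forms, and C6-C5 and C8-N9 each drop to a single bond.

From the structures alone, the forecaster reasoned that the tert-butyl group on C8 should get in the way of the approaching alkene, though it thought the bare methylene partner would limit that cost. The forecaster judged both partners to be rich in electrons, and it reasoned that this pairing should be a mild mismatch that would push the barrier above that of an unsubstituted pair. For the reaction energy, the forecaster argued that the new sigma bonds should outweigh the pi bonding given up. It thought the ring itself would cost next to nothing, and it expected the two substituents to take back some of the gain.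

Now to the energies, with the convention stated at the outset: barriers are counted from the separated molecules; unless something else is named they are given in electronic energy, in the gas phase, at ωB97M-V/def2-TZVP//B3LYP-D3(BJ)/def2-SVP. For this saddle point the calculation finds a barrier in electronic energy above the separated molecules at ωB97M-V/def2-TZVP//B3LYP-D3(BJ)/def2-SVP in the gas phase that comes to 12.7 kcal/mol. On the height of the climb, the blind forecast of 20.0 kcal/mol for the barrier in electronic energy above the separated molecules at ωB97M-V/def2-TZVP//B3LYP-D3(BJ)/def2-SVP in the gas phase came out 7.3 kcal/mol too high. The ring product is reached with a reaction energy in electronic energy between the separate, relaxed molecules of the two sides at ωB97M-V/def2-TZVP//B3LYP-D3(BJ)/def2-SVP in the gas phase that comes to -42.3 kcal/mol. The blind forecast of -36.0 kcal/mol for the reaction energy in electronic energy between the separate, relaxed molecules of the two sides at ωB97M-V/def2-TZVP//B3LYP-D3(BJ)/def2-SVP in the gas phase came out 6.3 kcal/mol too high.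

That first barrier is only one way of quoting the same saddle point. As the next kind of energy, going from electronic energy to electronic energy with zero-point energy at B3LYP-D3(BJ)/def2-SVP in the gas phase raises the barrier, counted from the separated molecules, by 1.7 kcal/mol. One rung on, going from electronic energy to enthalpy at B3LYP-D3(BJ)/def2-SVP in the gas phase moves the barrier, counted from the separated molecules, by 0.9 kcal/mol, which counts as about the same. The free energy is the number a chemist asks about, and here going from electronic energy to free energy (harmonic, 1 atm) at B3LYP-D3(BJ)/def2-SVP in the gas phase raises the barrier, counted from the separated molecules, by 15.3 kcal/mol. With the soft vibrations handled after Grimme, the result is a barrier in free energy (low modes after Grimme, 1 atm) above the separated molecules at ωB97M-V/def2-TZVP//B3LYP-D3(BJ)/def2-SVP in the gas phase that comes to 28.1 kcal/mol.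

The standard state of a free energy for dissolved species is a fixed reference concentration of one mole per litre for every species, used in place of the reference pressure of an ideal gas. Quoted on that footing, the same saddle point has a barrier in free energy (low modes after Grimme, 1 M) above the separated molecules at ωB97M-V/def2-TZVP//B3LYP-D3(BJ)/def2-SVP in the gas phase that comes to 26.2 kcal/mol.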